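`C(=O)/C(=C/[C@@H]1OC(C(=C)[C@H]1[C@@H](OC(/C(C)=C\C)=O)C[C:7](C(=O)C)=[CH2:1])=O)C.[CH2:2][N:6](C)C`

The question is how high the barrier is, and how long C1-C2 is at the saddle point, in the step `C(=O)/C(=C/[C@@H]1OC(C(=C)[C@H]1[C@@H](OC(/C(C)=C\C)=O)C[C:7](C(=O)C)=[CH2:1])=O)C.[CH2:2][N:6](C)C>>[N:6](C)(C)[CH2:2][CH2:1][C:7](C(=O)C)C[C@H](OC(/C(=C\C)C)=O)[C@H]1[C@@H](OC(=O)C1=C)/C=C(\C)C=O`.

The forecaster could see the structures, the bonds that change, the level and the medium; it could see no number of the calculation. In kind, the step is an attack of a carbon radical at the unsubstituted end of an alkene that bears a carbonyl group. In the substrate, C7 is double bonded to the methylene carbon C1 and carries the acetyl group. In the dimethylaminomethyl radical, the radical carbon C2 is bonded to N6. In the product, the new bond C1-C2 forms, C1-C7 turns into a single bond and the radical centre stands on C7.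

The forecaster reasoned that the lone pair on N6 would donate into the half-filled orbital at C2 and make this radical strongly nucleophilic. It reasoned that the enone would offer a low-lying orbital, so that the polar match should be very good. Attack at C1 would place the new radical on C7, where the ketone carbonyl should delocalise it. The forecaster argued that trading a pi bond for a sigma bond should make the step strongly exothermic. These features were expected to give an early transition state. The forecaster thought the substituent on C7 would add little hindrance at C1. The remote lactone and ester groups should have little effect. The forecaster reasoned that the free energy barrier would exceed the electronic one, since the partners would lose soft motions as they lock together. The forecaster judged the barrier from these points; it inferred the C1-C2 distance at the saddle point from the early position.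

Now to the calculation: gas-phase free energy (1 atm, 298 K, low modes after Grimme) is meant, counted from the partners' complex. A neural network potential named OrbMol v2 supplied coordinates and energies. This addition has a barrier of 4.5 kcal/mol. The blind forecast of 6.0 kcal/mol for the barrier was 1.5 kcal/mol too high. The energy of the whole step comes to a -18.8 kcal/mol reaction energy, from the first minimum to the last. The barrier is counted from one conformer and arrangement of the partners, and a lower one may exist.

The geometries come next. The alkene bond C1-C7 has C1-C7 at 1.33 Å at the path's start, a C1-C7 distance of 1.36 Å in the transition structure and a C1-C7 distance of 1.49 Å at the product end of the path. The bond beside the radical carbon has an N6-C2 length of 1.37 Å at the reactant end of the path, an N6-C2 distance of 1.36 Å in the transition state and an N6-C2 distance of 1.45 Å in the path's last minimum. The new bond has C1-C2 measuring 1.55 Å at the path's product end and a C1-C2 distance of 2.38 Å at the saddle point. The forecast of 2.40 Å for C1-C2 was 0.02 Å too long. The potential approximates ωB97M-V with def2-TZVPD.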